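`O=[N+]([O-])c1cccc(/[CH:7]=[CH:8]\[CH2:5][SiH3:9])c1`

Read as drawn, a silyl group sits on the methylene carbon C5, C5 is bonded to the alkene carbon C8, and the other alkene carbon, C7, carries a benzene ring: `O=[N+]([O-])c1cccc(/[CH:7]=[CH:8]\[CH2:5][SiH3:9])c1>>O=[N+]([O-])c1cccc([C@@H:7]([CH:8]=[CH2:5])[SiH3:9])c1`.

The step drawn here, read from left to right, is a 1,3-silyl shift of an allylsilane.

What does each reacting atom bear in the reactant? Si9 bears three hydrogens, and C5 is its one carbon neighbour. C5 bears two hydrogens as well as Si9 and C8. C8 bears one hydrogen and is double-bonded to C7. C7 bears one hydrogen and the benzene ring. The ring and C5 stand cis across the double bond between C7 and C8.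

Where does the nitro group stand? It sits on the benzene ring, meta to the ring carbon that holds C7. It is bonded to none of the reacting atoms, and the ring lies between it and the alkene. Neither the ring nor the nitro group changes in the step as drawn.

Which bonds change? Four reacting atoms are involved: Si9, C5, C8 and C7. Si9-C5 breaks. Si9-C7 forms. C8-C7 drops to a single bond. C5-C8 rises to a double bond. No bond to hydrogen changes, and reactant and product are isomers.

What is new in the product? C7 is now a stereocentre, drawn as one enantiomer, and it bears the silyl group, the benzene ring, a hydrogen and a vinyl group. C5 is now the methylene end of that vinyl group.

Both barriers count from the reactant at its lowest located minimum, at B3LYP-D3(BJ)/def2-SVP in the gas phase, with geometries and harmonic frequencies of that level; in this class one molecule passes through the saddle point. Added here is the change in zero-point energy, the energy that a molecule's vibrations keep even at absolute zero. This reaction's barrier: 48.0 kcal/mol in electronic energy, 46.8 kcal/mol with zero-point energy; the correction is -1.2 kcal/mol. 145 reactions counted for the class: a median correction of -1.1 kcal/mol, four in five between -1.3 kcal/mol and -0.9 kcal/mol. What to try on a further reaction of the class: take off 1.1 kcal/mol, allow a margin of 0.2 kcal/mol; at least four cases in five stayed inside that. For this reaction the median correction gives 46.9 kcal/mol, the computed barrier 46.8 kcal/mol: a gap of 0.1 kcal/mol, inside the margin.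

How often such an estimate holds was counted on some computed cases of the class; for further cases it may hold less often.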